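In `C[Si](C)(C)C/[C:8]([CH3:2])=[CH:7]/[CH:6]=[O:9]>>C[Si](C)(C)C[C:8](=[CH2:2])/[CH:7]=[CH:6]\[OH:9]` the bonds to be made and broken are H2-O9, which forms, and H2-C2, which breaks. The step drawn here, read from left to right, is a [1,5] sigmatropic shift of hydrogen from a methyl group, cis to the carbonyl group, to the oxygen of an enone or enal, giving a dienol. The reactant `[CH3:2]/[C:8](=[CH:7]\[CH:6]=[O:9])C[Si](C)(C)C` is an enal. Its carbonyl group is the C6-O9 double bond, with C6 carrying one hydrogen and joined to C7. C7 carries one hydrogen as well and is joined by a double bond to C8. C8 bears two groups: the methyl carbon C2, which holds H2 and two further hydrogens, and a trimethylsilylmethyl group, whose methylene carbon is drawn trans to C6 across the C8-C7 double bond. The carbon that gives up H2 and the oxygen that takes it are the two ends of a chain of five heavy atoms, with C8, C7 and C6 between them. In the dienol `[CH2:2]=[C:8](/[CH:7]=[CH:6]\[OH:9])C[Si](C)(C)C`, the former H2 stands on O9 as a hydroxyl group and C6-O9 drops to a single bond. C7-C6 rises to a double bond, drawn with O9 cis to C8, while C8-C7 drops to a single bond. C2-C8 rises to a double bond, with C2 now a methylene end. On geometries from B3LYP-D3(BJ)/def2-SVP throughout: electronic energies in the gas phase, with barriers from the reactant at its lowest located minimum. This step's barrier is 27.2 kcal/mol at B3LYP/def2-SVP and 26.5 kcal/mol at B3LYP-D3(BJ)/def2-SVP: it moves by -0.7 kcal/mol. The median move among 225 steps of its class computed alike is -0.3 kcal/mol; the middle eight tenths reach from -0.6 kcal/mol to +0.2 kcal/mol: this step lies under the lower end of that span. The class's median move is small, -0.3 kcal/mol, so it is the allowance that counts; take the barrier at B3LYP/def2-SVP of a next step computed alike and add the median of its class; the barrier at B3LYP-D3(BJ)/def2-SVP should lie within 0.5 kcal/mol of that: eight of ten or more of the steps counted came within the allowance. By themselves this step's two barriers differ by 0.7 kcal/mol; the sum with the median is 26.9 kcal/mol, 0.4 kcal/mol the distance left: within the allowance; the allowance is the greater distance from the median to an end of the span, so a step past the end nearer the median may still lie within it. This step is itself among the 225 steps counted.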